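I write the step down as drawn: `C1CCCC(C1)CNc1[c:2]c(c(cc1O)CNC1CCCCC1)OC[CH:6]=[CH2:5]>>C1CC(CNc2c(cc(c3OC[CH:6][CH2:5][c:2]23)CNC2CCCCC2)O)CCC1`. One bond has to be made: C5-C2. No bond breaks as drawn. C5-C6 turns into a single bond.

Now I check what stands on each reacting atom. C5 is the terminal methylene of the allyl group. C6 is the inner carbon of that group, bonded to C5 and to the methylene that carries the oxygen. That oxygen sits on the ring carbon next to C2. On the other side of C2 stands the ring carbon bearing the nitrogen with its cyclohexylmethyl group. C2 carries no hydrogen as drawn. The ring also bears a hydroxyl group and a cyclohexylaminomethyl group, neither next to C2. In the product, C5 is bonded to C2, and C6 has three bonds: to C5, to the methylene and to one hydrogen.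

In kind, the step is a six-membered ring closure by an aryl radical on an allyl group.

I have four open questions. How close are C5 and C2 at the saddle? How far has C5-C6 stretched there? How large is the barrier? Where does the step come out? I take them one at a time.

The transition state has a C5-C2 length of 2.33 Å at the transition state and C5-C6 at 1.34 Å at the saddle. I need the two outer pictures beside these. On the left of the drawn reaction I have C5-C6 of length 1.32 Å at the reactant end of the path. On the right I have a C5-C2 separation of 1.51 Å at the product end of the path and C5-C6 at 1.49 Å at the path's end.

Now the height. For the energies, gas-phase free energy (low modes after Grimme, at 298 K and 1 atm) is meant, measured from the starting minimum. The origin of energies and coordinates is a neural network potential, OrbMol v2. This ring closure has a barrier of 9.4 kcal/mol. One question remains: where does the step come out? The calculation puts it at a reaction energy of -33.9 kcal/mol, between the two end minima. The path was traced from one starting conformer. The potential imitates ωB97M-V in def2-TZVPD.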